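The job in `COC(=O)[C:1]1=[CH:4][C@H:9]2C[C@@H](C(F)(F)F)[C@@H:2]1[O:7][C:8]2=O>>COC(=O)[C:1]1=[CH:2][C@H](C(F)(F)F)C[CH:9]=[CH:4]1.O=[C:8]=[O:7]` is to break two bonds, C9-C8 and C2-O7, and to make no new link between atoms that start apart. The starting molecule is built on a six-membered carbon ring that runs from C1 to C4 to C9, on to a methylene carbon and a carbon bearing the trifluoromethyl group, and back through C2 to C1. The ring double bond lies between C1 and C4. C2 carries O7, C9 carries C8, and O7 and C8 are bonded to each other, with C8 also bearing a carbonyl oxygen, so a cyclic ester ties C2 to C9. The methyl ester group sits on C1. The methylene carbon is the ring neighbour of C9, and the carbon with the trifluoromethyl group is the ring neighbour of C2. C2, C4 and C9 each carry one hydrogen. C8 and O7 leave with the carbonyl oxygen as carbon dioxide, in which O7-C8 rises to a double bond. The six-membered ring of the product has two new double bonds: C9-C4 and C1-C2 each rise to a double bond, while C4-C1 drops to a single bond. C2 and C9 now bear one hydrogen each and no other group from the ester link.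

As drawn, this reaction is a retro-Diels-Alder loss of carbon dioxide from the bicyclic adduct of a 2-pyrone and an alkene; a card (a summary in numbers, counted over reactions of one class) of that class is counted over 57 such reactions that we have computed ourselves; these reactions all start from the adduct of 2-pyrone, methyl 2-pyrone-3-carboxylate or methyl 2-pyrone-5-carboxylate, and a monosubstituted alkene. Electronic energies throughout, at ωB97M-V/def2-TZVP//B3LYP-D3(BJ)/def2-SVP in the gas phase; barriers are measured from the minimum at the reactant end of the path. On the card the middle eight tenths of the barriers run from 35.9 kcal/mol to 39.8 kcal/mol, around a median of 38.5 kcal/mol. Estimating each member by the median of all the others gives a mean absolute error of 1.1 kcal/mol, and 81% of the members come out within two kcal/mol. The other members' median gives this reaction 38.4 kcal/mol. This reaction's barrier from the calculation itself is 39.3 kcal/mol. This barrier lies inside the span in which eight of ten of the card's barriers lie. Estimate and calculation lie 0.9 kcal/mol apart, the estimate too low; on the mean the card errs by 1.1 kcal/mol, so this miss is about as large. At the saddle point, C9-C8: between 1.79 Å and 1.84 Å in eight of ten of the card's reactions, 1.83 Å by the card's estimate, 1.83 Å in the calculation; C2-O7: between 2.12 Å and 2.19 Å in eight of ten of the card's reactions, 2.14 Å by the card's estimate, 2.13 Å in the calculation.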